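The forecaster's first thought on seeing the structures would go to the fully substituted carbon that carries the sulfur. The step as drawn is `C[S@@:6](=[O:3])[C:9](C)(CC(F)F)[CH3:4]>>C[S:6][OH:3].C[C:9](CC(F)F)=[CH2:4]`. The step drawn here, read from left to right, is a sulfoxide syn elimination. Read the left side atom by atom. Sulfur S6 carries a methyl group and the oxygen O3, and it is bonded to C9. Besides S6, carbon C9 carries the methyl carbon C4, a second methyl group and a difluoroethyl group. H4 is one of the hydrogens on C4. On the right side, the former H4 sits on O3. H4-C4 breaks, H4-O3 forms, C9-S6 breaks, S6-O3 drops to a single bond, and C4-C9 rises to a double bond. The two products are `CSO` and `C=C(C)CC(F)F`.

The forecaster reasoned that a tertiary group on sulfur should weaken and lengthen the carbon-sulfur bond. The forecaster judged that this substitution would lower the barrier compared with a simple primary alkyl group on sulfur. The difluoroethyl group was thought to do little to the barrier. The forecaster assumed that taking the hydrogen from a plain methyl group would neither help nor hinder. The forecaster concluded that the tertiary carbon should moderate the intrinsic cost of the hydrogen transfer. From that reasoning it expected a single figure for the barrier. For the transition state, the forecaster expected the carbon-sulfur bond to be stretched beyond its normal length. The breaking carbon-hydrogen bond should be moderately extended. The forecaster pictured the hydrogen roughly midway between C4 and O3. The forecaster reasoned that both changes should be partly advanced, and that the transition state should be central.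

Now to the energy of the step. Unless something else is named, barriers are counted from the minimum at the reactant end of the path and given in electronic energy, in the gas phase, at ωB97M-V/def2-TZVP//B3LYP-D3(BJ)/def2-SVP. The calculation gives this step a barrier that comes to 33.7 kcal/mol above the minimum at the reactant end of the path, in electronic energy at ωB97M-V/def2-TZVP//B3LYP-D3(BJ)/def2-SVP in the gas phase. The blind forecast of 28.0 kcal/mol for the barrier in electronic energy above the minimum at the reactant end of the path at ωB97M-V/def2-TZVP//B3LYP-D3(BJ)/def2-SVP in the gas phase turned out 5.7 kcal/mol too low. The same calculation assigns the step a reaction energy of 10.8 kcal/mol between the minima at the two ends of the path, in electronic energy at ωB97M-V/def2-TZVP//B3LYP-D3(BJ)/def2-SVP in the gas phase.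

Next come the geometries, beginning with the bond between carbon and sulfur. The optimised structure starts from a C9-S6 distance of 1.91 Å at the reactant end of the path and arrives at a C9-S6 distance of 2.49 Å at the transition state. The forecast of 2.35 Å for C9-S6 turned out 0.14 Å too short, which counts as a hit.

The hydrogen on the methyl carbon is the next question. The path opens with an H4-C4 distance of 1.10 Å at the reactant end of the path and the saddle point has an H4-C4 distance of 1.32 Å at the transition state. The forecast of 1.37 Å for H4-C4 turned out 0.05 Å too long, which counts as a hit. On the receiving side of the same hydrogen, the oxygen stands at an H4-O3 distance of 1.30 Å, on the way to an H4-O3 distance of 0.98 Å at the product end of the path.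

Lengths alone leave open how far each bond has come, and the electrons can be asked too. Here the charges are IAO charges and the bond orders are of Wiberg's kind, in the IAO basis, at B3LYP-D3(BJ)/def2-SVP. The sulfur atom starts with a charge of 1.00 e on S6 at the reactant end of the path and stands at a charge of 0.60 e on S6 at the transition state. The oxygen has a charge of -0.88 e on O3 at the reactant end of the path, and then a charge of -0.70 e on O3 at the transition state. The migrating hydrogen goes from a charge of 0.15 e on H4 at the reactant end of the path to a charge of 0.23 e on H4 at the transition state.

At the saddle point the hydrogen's two partners show a bond order of 0.50 for H4-C4 and a bond order of 0.40 for H4-O3. The bond order of C9-S6 at the transition state, 0.36, is smaller than that of H4-C4, 0.50. The new alkene link carries a bond order of 1.34 for C4-C9 at the transition state.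

How far has each bond travelled by then? C9-S6 has made 55% of its change in bond order. H4-C4 has made 50% of its change in bond order, and H4-O3 has made 48% of its change in bond order. At the transition state, H4-C4 and H4-O3 are about equally far along, and along the path H4-C4 and H4-O3 change together. The path has a single stage. On average the three forming and breaking bonds stand at 51% of their change in bond order at the transition state. The blind forecast that the transition state would be central holds: this is a central transition state.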